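Read off `COc1ccc([C:9]2=[C:3](Cl)[C:4](=O)[C:5](=[O:8])[N:1]2C)cc1>>COc1ccc(/[C:9]([C:3](Cl)=[C:4]=O)=[N:1]\C)cc1.[C-:5]#[O+:8]`, a methyl group sits on N1, and the neighbouring C9 carries a para-methoxyphenyl group. C3, the next atom along, bears chlorine. C4 and C5 are both carbonyl carbons, with O8 as the oxygen on C5, and C5 is the one bonded to N1. The reactant is a single five-membered ring of one nitrogen and four carbon atoms. The ring runs N1, C9, C3, C4, C5 and back to N1, with a drawn double bond between C9 and C3 and the two carbonyl groups side by side.

One molecule goes in and two come out. Two bonds break and no new pair of atoms is joined: N1-C5 breaks and C5-C4 breaks, in the same step as drawn, and the ring opens with C5 cut out of it. C5 leaves with O8 as carbon monoxide, drawn with a triple bond and a formal charge on each atom. In the open-chain product, N1-C9 rises to a double bond, an imine, and C3-C9 drops to a single bond. C4-C3 rises to a double bond, and C4, still carrying its oxygen, is now the middle carbon of a ketene, with chlorine on its neighbour C3.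

We have computed 37 reactions of this reaction's class ourselves and counted them into a card (the numbers of one class's reactions, counted together); as drawn, each of them is a loss of carbon monoxide from a pyrrole-2,3-dione to an imidoylketene; without exception they start from a 1-methylpyrrole-2,3-dione with an aryl or hetaryl group at position 5 and hydrogen, a methyl group or chlorine at position 4. The setting: electronic energy, ωB97M-V/def2-TZVP//B3LYP-D3(BJ)/def2-SVP, the gas phase; a barrier is measured from the minimum at the reactant end of the path. The barriers on the card centre on a median of 47.3 kcal/mol and, for eight of ten, stay between 43.7 kcal/mol and 47.9 kcal/mol. With each member left out in turn, the median of the others misses its barrier by 0.9 kcal/mol on the mean and comes within two kcal/mol for 86% of them. Made without this reaction, the estimate is 47.3 kcal/mol. This reaction's own calculation finds a barrier of 48.2 kcal/mol. Of the card's barriers eight in ten fill a range, and this one lies over its upper end. Estimate and calculation lie 0.9 kcal/mol apart, the estimate too low; on the mean the card errs by 0.9 kcal/mol, so this miss is about as large. At the saddle point, eight of ten of the card's reactions show N1-C5 at 2.08 Å to 2.16 Å; estimate 2.11 Å, calculation 2.16 Å; eight of ten of the card's reactions show C5-C4 at 2.27 Å to 2.31 Å; estimate 2.29 Å, calculation 2.32 Å.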